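For the step `CC(C)(C)[N+:1](=[CH2:6])[O-:8].C[Se][CH:9]=[CH2:5]>>C[Se][C@H:9]1[O:8][N:1](C(C)(C)C)[CH2:6][CH2:5]1`, how high is the barrier, how long are the forming bonds at the transition state, and what does that transition state look like?

The forecaster could see the structures, the bonds that change, the level, the medium and what was asked; it could see no number of the calculation. The step drawn here, read from left to right, is a 1,3-dipolar cycloaddition of a nitrone to an alkene. Partner A is `[CH2:6]=[N+:1]([O-:8])C(C)(C)C`, which bears N1, C6 and O8, and partner B is `[CH2:5]=[CH:9][Se]C`, which bears C5 and C9.

In partner A, N1 carries a tert-butyl group, is double-bonded to the methylene carbon C6 and single-bonded to O8. N1 bears the formal positive charge and O8 the negative one. In partner B, C5 and C9 are joined by a double bond, C5 is a methylene end and C9 carries the methylseleno group. Two bonds form, C6-C5 and O8-C9. C6-N1 drops to a single bond, and C5-C9 drops to a single bond. The product is a five-membered ring of O8, N1, C6, C5 and C9. In that ring C9 is bonded to O8, C5, selenium and one hydrogen. N1 has three single bonds, to O8, C6 and the tert-butyl group, and the drawn product has no formal charge on N1 or O8.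

From these structures the forecaster reasoned that the selenium lone pair would push electron density onto C5. It expected C5 to reach toward the electrophilic carbon C6, and it expected O8 to close onto C9. C9 was thought to carry a partial positive charge stabilized by the adjacent selenium. The forecaster reasoned that this polarization should leave C6-C5 more developed than O8-C9 at the transition state. It thought that an electron-rich alkene should react readily with a relatively electrophilic nitrone. It guessed the height of the barrier above the complex from that readiness. Both forming bonds should remain long at the transition state, and the carbon-oxygen bond should be noticeably the longer. The forecaster concluded that the geometry would still look like the separated partners, and that the transition state should be early on the path.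

Now to the answer. The path has a single stage, and its saddle point carries a single imaginary frequency of 398i cm-1. The optimised structure has a C6-C5 distance of 2.08 Å at the transition state. The forecast of 2.18 Å for C6-C5 was 0.10 Å too long, which counts as a hit. The other forming bond shows an O8-C9 distance of 2.21 Å. On this contact, the forecast of 2.40 Å for O8-C9 was 0.19 Å too long. The finished ring carries a C6-C5 distance of 1.54 Å at the product end of the path and an O8-C9 distance of 1.42 Å.

The bond orders are of Wiberg's kind, in the IAO basis and the charges are IAO charges, at B3LYP-D3(BJ)/def2-SVP. How far have the bonds come at the saddle point? The forming pair stands at a C6-C5 bond order of 0.46 at the transition state and an O8-C9 bond order of 0.32. Inside the partners, the calculation has a C6-N1 bond order of 1.35, a C5-C9 bond order of 1.49 and an N1-O8 bond order of 1.23. C6-C5 has made 46% of its change in bond order, and O8-C9 has made 32% of its change in bond order. The two forming bonds have made 39% of their change in bond order on average. C6-C5 makes up 68% of the stretching of the two forming bonds in the imaginary mode, and O8-C9 makes up 32% of the stretching of the two forming bonds in the imaginary mode. As for the look of the transition state, the blind forecast that the transition state would be early holds: the transition state is early.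

The energies remain. Unless something else is named, an energy here is an electronic energy at ωB97M-V/def2-TZVP on geometries from B3LYP-D3(BJ)/def2-SVP in the gas phase and a barrier is counted from the complex of the two partners. The transition state computed for this step is the endo one. The whole step has a reaction energy that comes to -26.7 kcal/mol in electronic energy between the minima at the two ends of the path at ωB97M-V/def2-TZVP//B3LYP-D3(BJ)/def2-SVP in the gas phase. For the climb itself, the calculation has a barrier that comes to 18.7 kcal/mol in electronic energy above the complex of the two partners at ωB97M-V/def2-TZVP//B3LYP-D3(BJ)/def2-SVP in the gas phase. The blind forecast of 14.0 kcal/mol for the barrier in electronic energy above the complex of the two partners at ωB97M-V/def2-TZVP//B3LYP-D3(BJ)/def2-SVP in the gas phase was 4.7 kcal/mol too low.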